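The forecaster could see the structures, the bonds that change, the level and the medium; it could see no number of the calculation. The step as drawn is `CCC[C@@:3]([CH2:8]CC)([O-:1])[C:2](C)=[O:7]>>CCC[C:3](=[O:1])[C@:2](C)([CH2:8]CC)[O-:7]`. On the left, C3 bears the negatively charged O1, one propyl group attached through C8, a second propyl group, and C2, which is the carbonyl carbon of a methyl ketone with O7 as its oxygen. On the right, C3 is a carbonyl carbon with O1 as its oxygen and one propyl group, while C2 bears the negatively charged O7, the methyl group, the propyl group attached through C8, and C3. The bond C8-C2 forms and C3-C8 breaks; O1-C3 rises to a double bond and C2-O7 drops to a single bond.

The step drawn here, read from left to right, is an alpha-ketol rearrangement of an alkoxide, a carbon group passing from the carbinol carbon to the carbonyl carbon.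

The forecaster reasoned that the alkoxide on C3 would push electron density toward the breaking bond. It reasoned that a propyl group would offer the bridging carbon neither conjugation nor lone pairs. It judged a saturated-carbon shift of this sort to be intrinsically costly. The forecaster reasoned that the alkoxide push and the strongly electrophilic ketone carbon would lower that cost. The forecaster assumed that the surrounding medium would solvate the charge on both oxygens, and it expected reactant and product to be treated almost alike. The delocalized transition state should suffer only a modest penalty from the same medium. A figure for the barrier was expected from that balance of cost and help. The forecaster pictured C8 bridging C3 and C2 in a three-centre arrangement, and it expected C3-C8 to be a little shorter than C8-C2. Both distances should lie well beyond a normal single bond and far short of a nonbonded separation. The forecaster reasoned that both alkoxides were tertiary and that the origin and terminus of the shift were alike. It concluded that the transition state would be central.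

The calculation locates a saddle point with a single imaginary frequency of 271i cm-1, and the path runs in one stage. The path opens with C3-C8 measuring 1.57 Å at the reactant end of the path and passes through C3-C8 measuring 2.16 Å at the transition state. The forecast of 2.05 Å for C3-C8 is 0.11 Å shorter than the calculated value and counts as a hit. The new bond appears in the optimised saddle point with C8-C2 measuring 2.16 Å, on the way to C8-C2 measuring 1.55 Å at the product end of the path. The blind forecast of 2.15 Å for C8-C2 at the transition state is 0.01 Å shorter than the calculated value and counts as a hit.

Lengths leave open how the electrons are shared out, and here the charges are IAO charges and the bond orders are of Wiberg's kind, in the IAO basis, at B3LYP-D3(BJ)/ma-def2-SVP (with p functions on hydrogen). The two carbon-carbon bonds of the shift stand at a bond order of 0.33 for C8-C2 at the transition state and a bond order of 0.35 for C3-C8. The two carbon-oxygen bonds stand at a bond order of 1.44 for O1-C3 and a bond order of 1.45 for C2-O7. In terms of progress, C8-C2 stands at 33% of its change in bond order, and C3-C8 stands at 62% of its change in bond order. The two forming and breaking bonds have made 47% of their change in bond order on average. As for the place of the saddle point on the path, the blind forecast that the transition state would be central holds: the transition state is central.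

The migrating carbon carries -0.25 e on C8 at the reactant end of the path and -0.33 e on C8 at the transition state. The carbinol carbon of the left-hand structure shows 0.22 e on C3 at the reactant end of the path and 0.29 e on C3 at the transition state. The carbonyl carbon of that structure shows 0.38 e on C2 at the reactant end of the path and 0.31 e on C2 at the transition state.

The remaining question is the energy of the step. The level is ωB97M-V/def2-TZVP//B3LYP-D3(BJ)/ma-def2-SVP (with p functions on hydrogen) in a conductor-like polarizable continuum model of water and the energies are given in electronic energy, unless something else is named; a barrier is counted from the minimum at the reactant end of the path; the geometries were optimised in that medium too. The balance between the two ends comes out as a -1.2 kcal/mol reaction energy in electronic energy between the minima at the two ends of the path at ωB97M-V/def2-TZVP//B3LYP-D3(BJ)/ma-def2-SVP (with p functions on hydrogen) in a conductor-like polarizable continuum model of water. The barrier in electronic energy above the minimum at the reactant end of the path in a conductor-like polarizable continuum model of water, always with the saddle point and the minima on both sides as optimised at B3LYP-D3(BJ)/ma-def2-SVP (with p functions on hydrogen), comes to 18.0 kcal/mol at B3LYP-D3(BJ)/ma-def2-SVP (with p functions on hydrogen), 16.7 kcal/mol at B3LYP-D3(BJ)/def2-TZVP, 18.5 kcal/mol at PBE0-D3(BJ)/def2-TZVP, 21.5 kcal/mol at ωB97X-D/def2-TZVP and 22.2 kcal/mol at ωB97M-V/def2-TZVP. The blind forecast of 27.0 kcal/mol for the barrier in electronic energy above the minimum at the reactant end of the path at ωB97M-V/def2-TZVP//B3LYP-D3(BJ)/ma-def2-SVP (with p functions on hydrogen) in a conductor-like polarizable continuum model of water lies 4.8 kcal/mol over the calculated value.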